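`COC(=O)[CH:4]=[N+:9]=[N-:5].C[C:6]#[C:3]Br>>COC(=O)[C@@H:4]1[N:9]=[N:5][C:3](Br)=[C:6]1C`

`Clc1ccc([CH:4]=[N+:9]=[N-:5])cc1.C[C:6]#[C:3]Br>>C[C:6]1=[C:3](Br)[N:5]=[N:9][C@H:4]1c1ccc(Cl)cc1`

The two reactions shown share their class: either one, taken from left to right as drawn, is a 1,3-dipolar cycloaddition of a diazo compound to an alkyne.

In both reactions the left-hand side holds the same alkyne: C6 carries a methyl group, C3 a bromine atom, and a triple bond joins C6 to C3. Its partner on each left-hand side is a diazo compound with the chain C4, N9, N5, in which C4 bears one hydrogen atom and N5 is the terminal nitrogen. The right-hand side of each reaction is a single molecule, a five-membered ring of C4, N9, N5, C3 and C6. Two bonds are new there: C4-C6 forms and N5-C3 forms. C4-N9 drops to a single bond. C6-C3, a triple bond on the left-hand side, stands as a double bond on the right-hand side. No pair of atoms bonded on the left-hand side is separated on the right-hand side. The one group that is changed sits on C4, an atom whose bonds change, on both sides of the arrow. In the methoxycarbonyl member it is an ester group, bonded to C4 through its carbonyl carbon. In the 4-chlorophenyl member it is a benzene ring bonded to C4 through one ring carbon, with the chlorine atom on the ring carbon opposite.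

The same structures, those optimised at B3LYP-D3(BJ)/def2-SVP, are used at both levels; which member has the lower, that is the more negative, reaction energy is said only for differences above 1.0 kcal/mol; right-hand side less left-hand side, taken between the separate, relaxed molecules of the two sides: that is either member's reaction energy; the reaction energies compared are electronic ones, for the gas phase.

The methoxycarbonyl member has a reaction energy of -45.8 kcal/mol at M06-2X/def2-TZVP, the 4-chlorophenyl member one of -50.4 kcal/mol, so that the 4-chlorophenyl member lies 4.6 kcal/mol lower.

The methoxycarbonyl member's reaction energy at ωB97M-V/def2-TZVP amounts to -52.1 kcal/mol, the 4-chlorophenyl member's to -57.3 kcal/mol, so that the 4-chlorophenyl member lies 5.2 kcal/mol lower.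

Run the 4-chlorophenyl member's reaction forwards and the methoxycarbonyl member's backwards, on paper: the energy of that exchange is the 4-chlorophenyl member's reaction energy less the methoxycarbonyl member's.

From M06-2X/def2-TZVP to ωB97M-V/def2-TZVP, -6.3 kcal/mol is the shift of the methoxycarbonyl member's reaction energy and -6.9 kcal/mol that of the 4-chlorophenyl member's; with its sign, the difference is -4.6 kcal/mol before and -5.2 kcal/mol after the change, 0.6 kcal/mol apart.

From 315 reactions of this class 329 pairs were formed and counted: the median sizes are 5.1 kcal/mol for the shift of a reaction energy and 0.4 kcal/mol for the change of a difference; in eight pairs out of ten the change stays at 0.7 kcal/mol or less; a lower member is named at M06-2X/def2-TZVP in 261 pairs; at ωB97M-V/def2-TZVP that member stays lower in 254, gives way in none, and the call is too close in 7; this pair is part of that count.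

In the case of one more pair from this class, take the difference as it stands at M06-2X/def2-TZVP and use that value at ωB97M-V/def2-TZVP: eight pairs out of ten stay within 0.7 kcal/mol; in 254 of the 261 ranked pairs the lower member stays the same; one reaction energy alone shifts by 5.1 kcal/mol in the median, at least double the 0.4 kcal/mol of a difference; agreement between the two settings is counted; the accuracy of either level is a separate matter.

This pair: a change of 0.6 kcal/mol in the difference, within the 0.7 kcal/mol that covers eight pairs in ten; the ranking is the same both times: the 4-chlorophenyl member lies lower at M06-2X/def2-TZVP and at ωB97M-V/def2-TZVP.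

How often such an estimate holds was counted on some computed cases of the class; for further cases it may hold less often.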